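`O[CH:3]1[CH:6]=[CH:1][NH:2][NH:7]1`

Two bonds have to break: C3-C6 and N2-C1. That is what the drawn structures demand, and it pays to check them atom by atom. The reactant `O[CH:3]1[CH:6]=[CH:1][NH:2][NH:7]1` is a ring of five atoms, with a hydroxyl group on C3 and two neighbouring nitrogen atoms, N2 and N7. Take away those two ring bonds and the ring comes apart into two fragments. C1 and C6 leave as `[CH:1]#[CH:6]`; C1-C6 rises to a triple bond. What remains is the chain of N2, N7 and C3, drawn as `[H]/[N:2]=[NH+:7]\[CH-:3]O`, with a positive formal charge on N7 and a negative one on C3; N2-N7 rises to a double bond. At the saddle point the reacting atoms form a ring of five atoms.

A drawing carries no energy, and an energy means nothing until its terms are fixed. What has to be known about every figure below? As a convention, barriers are counted from the minimum at the reactant end of the path; unless something else is named they are given in electronic energy, in the gas phase, at B3LYP-D3(BJ)/def2-SVP. The saddle point and the minima on both sides were optimised at that level, and every other level enters as a single point on those structures.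

How far does the barrier of this step move when the level changes? Which way does each change go?

Start with the change closest to home, the dispersion term alone: at B3LYP-D3(BJ)/def2-SVP, in electronic energy, the D3(BJ) dispersion term moves the barrier, counted from the minimum at the reactant end of the path, by 0.9 kcal/mol, which counts as about the same.

What does the next level in line do? In the calculation, set against B3LYP-D3(BJ)/def2-SVP, M06-2X/def2-TZVP//B3LYP-D3(BJ)/def2-SVP raises the barrier, counted from the minimum at the reactant end of the path, by 2.4 kcal/mol, both in electronic energy in the gas phase.

One level is still to be asked about. For this saddle point, set against B3LYP-D3(BJ)/def2-SVP, ωB97M-V/def2-TZVP//B3LYP-D3(BJ)/def2-SVP raises the barrier, counted from the minimum at the reactant end of the path, by 4.7 kcal/mol, both in electronic energy in the gas phase.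

A shift says nothing about the size of the thing it moves. How high is the barrier itself at each of these levels? Here are the barriers in the same order of levels: keeping the structures of the saddle point and of the minima on both sides as B3LYP-D3(BJ)/def2-SVP gave them, the barrier in electronic energy above the minimum at the reactant end of the path in the gas phase is 76.9 kcal/mol at B3LYP-D3(BJ)/def2-SVP, 77.9 kcal/mol at B3LYP/def2-SVP, 79.3 kcal/mol at M06-2X/def2-TZVP and 81.7 kcal/mol at ωB97M-V/def2-TZVP.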